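The two partners are `C=[C:9]=[CH:1]C` and `C[C:4](N)=[O:6]`. In the first, C9 is the middle carbon of a cumulated pair of double bonds; on one side it carries an unsubstituted methylene end, on the other C1, which bears a methyl group and one hydrogen. In the second, the carbonyl carbon C4 carries a methyl group and an amino group and is doubly bonded to O6. The product `C=[C:9]1[C@@H:1](C)[O:6][C@@:4]1(C)N` is a ring of four atoms made of C9, C4, O6 and C1, with the methylene end left outside the ring as a double bond on C9. Two bonds form: C4-C9 is a new bond between carbon atoms, and O6-C1 is a new bond between oxygen and carbon. C1-C9 drops to a single bond, and C4-O6 drops to a single bond. At the transition state the reacting atoms form a ring of four atoms.

From the structures alone, a forecaster expected the two new bonds to be made unevenly through one saddle point. The forecaster reasoned that the middle carbon of the cumulated system takes up a new bond most readily, and that the electrons left over would spread across C1 and the outer methylene carbon. The forecaster judged the methyl-bearing C1 to be an unattractive target for the oxygen on its own, so the closure by oxygen should come only afterwards. It therefore expected the carbon-carbon bond to change before the oxygen-carbon bond, in a path of two stages. The forecaster pictured a saddle point with the carbon-carbon bond partly made and the oxygen still distant, and it thought that this saddle would sit in the middle of the path. The barrier was expected to be high, because the forecaster thought the amino group would make the carbonyl group a reluctant partner and that the small ring of the product would give scant help at the saddle.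

Two conventions are needed for following the path: charges are IAO charges and bond orders are Wiberg bond orders in the IAO basis, and barriers are counted from the complex of the two partners; unless something else is named they are given in electronic energy, in the gas phase, at B3LYP-D3(BJ)/def2-SVP. Near the reactant end the thing to look at is the separation of the two atom pairs that will be joined: 4% into the stretch of the path in which the bonds change, the electronic energy at B3LYP-D3(BJ)/def2-SVP in the gas phase stands at 44.9 kcal/mol above the complex of the two partners; C4-C9 is 2.37 Å long (bond order 0.03), O6-C1 is 2.11 Å long (0.08). The next question is where the top of the profile lies: the transition state lies at 33% of the stretch of the path in which the bonds change. On that location, the blind forecast that the transition state would be central does not hold: judged by how far the bond changes have come, the transition state is early. The top itself corresponds to a barrier in electronic energy above the complex of the two partners at B3LYP-D3(BJ)/def2-SVP in the gas phase that comes to 61.7 kcal/mol, and a single-point energy on the same geometry gives a barrier in electronic energy above the complex of the two partners at ωB97M-V/def2-TZVP//B3LYP-D3(BJ)/def2-SVP in the gas phase that comes to 63.2 kcal/mol. As to the height, the blind forecast of 40.0 kcal/mol for the barrier in electronic energy above the complex of the two partners at B3LYP-D3(BJ)/def2-SVP in the gas phase came out 21.7 kcal/mol too low. How do the two new bonds share the stretch? C4-C9 reaches half of its change at 43% of the stretch of the path in which the bonds change, and O6-C1 reaches half of its change at 38% of that stretch. The blind forecast that C4-C9 would change before O6-C1 along the path stays open: the calculation does not settle it. Regarding the form of the profile, the forecast that the path would run in two stages does not hold: along the path the bonds change in one stage. What remains is the product end, where the same two distances are read again inside the closing ring: 96% into the stretch of the path in which the bonds change, the electronic energy at B3LYP-D3(BJ)/def2-SVP in the gas phase stands at 16.3 kcal/mol above the complex of the two partners; C4-C9 is 1.71 Å long (bond order 0.86), O6-C1 is 1.49 Å long (0.90).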